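`Fc1c(F)c(F)c(C[C:1]#[CH:2])c(F)c1F.Cl[B:8](Cl)[Cl:6]`

Three bonds are at stake, and you can name them straight away: C1-B8 and C2-Cl6 have to be made, and B8-Cl6 has to be broken, in this reaction: `Fc1c(F)c(F)c(C[C:1]#[CH:2])c(F)c1F.Cl[B:8](Cl)[Cl:6]>>Fc1c(F)c(F)c(C/[C:1](=[CH:2]/[Cl:6])[B:8](Cl)Cl)c(F)c1F`. As drawn, from left to right, this step is a haloboration of an alkyne, boron and the halogen adding to one side over four centres.

What are the two molecules on the left? The organic partner is a terminal alkyne, `[CH:2]#[C:1]Cc1c(F)c(F)c(F)c(F)c1F`. C2 is its end carbon and carries one hydrogen, while C1 is joined to a methylene carbon, which links the alkyne to a benzene ring bearing five fluorines. The other partner is boron trichloride, `Cl[B:8](Cl)[Cl:6]`, with B8 joined to three chlorines, one of them Cl6. And what do you find on the right? Look at the single product, `Fc1c(F)c(F)c(C/[C:1](=[CH:2]/[Cl:6])[B:8](Cl)Cl)c(F)c1F`, an alkenyl dichloroborane. Cl6 passes from B8 to C2, which now carries that chlorine and its hydrogen. B8 stands on C1 and holds the two remaining chlorines, and C1 carries boron and the methylene carbon. Are there any formal charges to keep track of? Every species is neutral as drawn, with none on any atom. What about the link between the two alkyne carbons? C1-C2 is drawn triple on the left and double on the right. Across that double bond, Cl6 and B8 stand cis, and Cl6 stands trans to the methylene carbon.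

A solvent model enters by single points alone, on the geometries optimised in the gas phase; the barriers told here are electronic energies, all at B3LYP-D3(BJ)/def2-SVP; every barrier is taken from the separated molecules. This step has a barrier of 12.5 kcal/mol in the gas phase and one of 10.7 kcal/mol in a conductor-like polarizable continuum model of toluene, a shift of -1.8 kcal/mol with the change of medium. Among the steps counted for the class, 87 in all, the shifts centre on a median of -1.9 kcal/mol, with eight of ten inside -3.0 kcal/mol to -0.9 kcal/mol; this step is one of the counted; it lies within that span. If a further step of this class is in question, the estimate of the barrier in the conductor-like model of toluene is the value in the gas phase less 1.9 kcal/mol, in most cases within 1.1 kcal/mol (so far does the span reach from its median); the margin takes up the spread of the shift: how near a continuum model comes to a real solvent is another matter; the margin of this class is larger than half of its median shift (1.1 kcal/mol against 1.9 kcal/mol): in eight of ten counted steps the barrier shifts the same way, by -3.0 kcal/mol at one end and -0.9 kcal/mol at the other, so the class gives the direction and not the size. With this step's own numbers the rule reads 12.5 kcal/mol less 1.9 kcal/mol, or 10.6 kcal/mol; the barrier computed in the conductor-like model of toluene is 10.7 kcal/mol, so that 0.1 kcal/mol lies between the two, inside the margin; with nothing taken off the gap would be 1.8 kcal/mol.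

How often such an estimate holds was counted on some computed cases of the class; for further cases it may hold less often.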